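In `Br[C:4]([CH:9]=[CH2:8])=[CH2:6].CC(C)(C)[C:3](c1ccccc1)=[S:5]>>CC(C)(C)[C@:3]1(c2ccccc2)[CH2:6][C:4](Br)=[CH:9][CH2:8][S:5]1`, which of the two new bonds forms first, and how high is the climb?

Start with what the drawing demands. Two bonds form, C6-C3 and C8-S5, and no bond is drawn as breaking. C3-S5 drops to a single bond, C6-C4 drops to a single bond, C9-C8 drops to a single bond, and C4-C9 rises to a double bond. The step drawn here, read from left to right, is a hetero-Diels-Alder reaction of a diene with a thiocarbonyl compound. To keep the molecules apart, partner A is `[CH2:8]=[CH:9][C:4](=[CH2:6])Br`, which bears C4, C6, C8 and C9, and partner B is `CC(C)(C)[C:3](=[S:5])c1ccccc1`, which bears C3 and S5. C3 bears a tert-butyl group and a phenyl ring, and C4 bears the bromine. The product ring holds six atoms: C3, C6, C4, C9, C8 and S5.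

Now go to the transition state, where the reacting atoms form a ring of six atoms, exo with phenyl as the reference group. How long are the two new bonds there? The optimised saddle point has lengths of 2.67 Å for C6-C3 and 2.21 Å for C8-S5 at the transition state. For comparison, the finished ring has C6-C3 measuring 1.57 Å at the product end of the path and C8-S5 measuring 1.84 Å.

To compare progress, note that by bond order is meant the Wiberg bond order in the IAO basis, by charge the IAO charge, at B3LYP-D3(BJ)/def2-SVP. Which new bond has come further? The bond order of C8-S5 at the transition state, 0.52, is larger than that of C6-C3, 0.24. C6-C3 stands at 24% of its change in bond order at the transition state, while C8-S5 stands at 53% of its change in bond order. That settles your first question: along the path C8-S5 changes before C6-C3. Even so, the path runs in one stage, and the saddle point is early.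

What happens to the charges on the reacting atoms of partner B? The sulfur end runs from S5 with a charge of -0.06 e at the reactant end of the path to S5 with a charge of 0.06 e at the transition state. The carbon end runs from C3 with a charge of -0.03 e at the reactant end of the path to C3 with a charge of -0.12 e at the transition state.

Next come the energies, and for these, what follows is free energy (low modes after Grimme, 1 M) at ωB97M-V/def2-TZVP on geometries from B3LYP-D3(BJ)/def2-SVP in the gas phase, with each barrier counted from the separated molecules, wherever nothing else is named. What does it cost to bend each partner into shape? The electronic distortion energy of partner A at B3LYP-D3(BJ)/def2-SVP in the gas phase, 16.3 kcal/mol, is larger than that of partner B, 6.2 kcal/mol. Once the partners meet, the calculation has an electronic interaction energy of -15.3 kcal/mol between the two distorted partners at the transition state at B3LYP-D3(BJ)/def2-SVP in the gas phase.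

How high, then, is the climb? The calculation puts it at a barrier of 28.2 kcal/mol at ωB97M-V/def2-TZVP//B3LYP-D3(BJ)/def2-SVP in the gas phase, in free energy (low modes after Grimme, 1 M), above the separated molecules. And where does the step end? It ends with a reaction energy of -23.8 kcal/mol at ωB97M-V/def2-TZVP//B3LYP-D3(BJ)/def2-SVP in the gas phase, in free energy (low modes after Grimme, 1 M), between the separate, relaxed molecules of the two sides.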